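What could the forecaster see? It could see the structures and the bonds that change. It could see no number of the calculation. I start where it started, with the drawing: `C1CC1[NH2+:1][BH3-:9].CC/[CH:3]=[N:7]/C>>C1CC1[NH:1][BH2:9].CC[CH2:3][NH:7]C`. The step drawn here, read from left to right, is a transfer of two hydrogens from an amine borane to an imine. Partner A is `[BH3-:9][NH2+:1]C1CC1`, which bears N1, H9, H1 and B9, and partner B is `CC/[CH:3]=[N:7]/C`, which bears C3 and N7.

I read the left side. In partner A, N1 carries the cyclopropyl ring, H1 and B9, and B9 carries H9. In partner B, C3 is doubly bonded to N7. C3 carries an ethyl group and N7 carries a methyl group. Now I read the changes. H9 leaves B9 and lands on C3. H1 leaves N1 and lands on N7. Two bonds form, H1-N7 and H9-C3. Two bonds break, H1-N1 and B9-H9. C3-N7 drops to a single bond.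

Now the forecaster's reasoning. The forecaster reasoned that boron would hand H9 to C3 as a hydride. It reasoned that N1 would hand H1 to N7 as a proton. The forecaster argued that the methyl group on N7 should help that nitrogen accept H1. It thought the ethyl group on C3 would slightly raise the barrier for hydride attack. The forecaster reasoned its way to one figure for the barrier above the separated molecules. It expected the hydride to run ahead of the proton. The forecaster pictured H9-C3 as fairly well formed at the transition state, and it pictured H1-N7 as longer and less developed. It judged that a clearly exothermic step with rehybridization at carbon and nitrogen should have a central transition state.

I turn to the calculation and take the energies. The level is ωB97M-V/def2-TZVP//B3LYP-D3(BJ)/def2-SVP in the gas phase, the energies are given in electronic energy and a barrier is counted from the separated molecules, unless something else is named. For the step from end to end I take a reaction energy of -25.5 kcal/mol between the separate, relaxed molecules of the two sides, in electronic energy at ωB97M-V/def2-TZVP//B3LYP-D3(BJ)/def2-SVP in the gas phase. The transition state has a single imaginary frequency of 1285i cm-1. Along the path the bonds change in one stage. The method of the geometry gives a 7.4 kcal/mol barrier above the separated molecules, in electronic energy at B3LYP-D3(BJ)/def2-SVP in the gas phase. How is that barrier built? The 30.5 kcal/mol of electronic energy to distort partner A, the 10.6 kcal/mol of electronic energy to distort partner B and the electronic interaction energy of -33.7 kcal/mol between them add up to the barrier of 7.4 kcal/mol in electronic energy above the separated molecules at B3LYP-D3(BJ)/def2-SVP in the gas phase. The calculation's main figure is a 14.4 kcal/mol barrier above the separated molecules, in electronic energy at ωB97M-V/def2-TZVP//B3LYP-D3(BJ)/def2-SVP in the gas phase. The blind forecast of 20.0 kcal/mol for the barrier in electronic energy above the separated molecules at ωB97M-V/def2-TZVP//B3LYP-D3(BJ)/def2-SVP in the gas phase was 5.6 kcal/mol too high.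

Next I look at the two new bonds. The optimised structure has an H1-N7 distance of 1.30 Å at the transition state. The forecast of 1.55 Å for H1-N7 was 0.25 Å too long. At the carbon end it has an H9-C3 distance of 1.61 Å. The forecast of 1.45 Å for H9-C3 was 0.16 Å too short.

Now the two bonds that break. They start from an H1-N1 distance of 1.05 Å at the reactant end of the path and a B9-H9 distance of 1.23 Å. The computed structure has an H1-N1 distance of 1.28 Å at the transition state and a B9-H9 distance of 1.33 Å.

I still need the look of the transition state. Bond orders are Wiberg bond orders in the IAO basis and charges are IAO charges, at B3LYP-D3(BJ)/def2-SVP. For H1, H1-N7 has made 41% of its change in bond order at the transition state, and H1-N1 has made 42% of its change in bond order. At the transition state, H1-N1 and H1-N7 are about equally far along. For H9, H9-C3 has made 29% of its change in bond order at the transition state, and B9-H9 has made 33% of its change in bond order. At the transition state, B9-H9 and H9-C3 are about equally far along. The blind forecast that the hydride would run ahead of the proton does not hold: by bond order, the proton is ahead. On average the four forming and breaking bonds stand at 36% of their change in bond order at the transition state. The blind forecast that the transition state would be central does not hold: the transition state is early.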